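Let us begin with what the forecaster could see and what it could not: two structures, the bonds that change, the level, the medium and the question, and behind those not one number of the calculation. So we put the step on the board just as it had it: `CO[c:2]1o[cH:7][cH:5][cH:3]1.C1COC(C[CH:1]=[O:4])O1>>CO[C@:2]12O[C@H:7]([CH:5]=[CH:3]1)[O:4][C@@H:1]2CC1OCCO1`. The step drawn here, read from left to right, is a hetero-Diels-Alder reaction of a diene with a heterodienophile. Partner A is `CO[c:2]1[cH:3][cH:5][cH:7]o1`, which bears C2, C3, C5 and C7, and partner B is `[O:4]=[CH:1]CC1OCCO1`, which bears C1 and O4.

Let us read the drawing slowly. The ring of partner A has five atoms, one of them oxygen, and the methoxy group stands on C2. C7 is the other carbon next to the ring oxygen. Partner B carries the aldehyde group, with C1 double-bonded to O4, and one methylene links that group to a second ring, which holds two oxygens. C2-C1 and C7-O4 are the new bonds. C3-C5 rises to a double bond, while C2-C3, C5-C7 and C1-O4 each drop to a single bond. The path on our board is the endo one, and the reacting atoms form a ring of six atoms at the transition state.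

Now we follow the forecaster's reasoning. The forecaster mistakenly reasoned that the methoxy group would make C2 the most nucleophilic carbon of the ring, when in fact this donor gives that role to C7, at the far end of the diene. From its mistaken premise it expected the electrons to flow mainly from C2 toward the carbonyl carbon C1. The forecaster argued that C7-O4 would form mainly as a consequence of that interaction. It expected C7-O4 to be clearly longer than C2-C1 at the transition state. The forecaster reasoned that the barrier would have to pay for the stabilization lost by the ring and for an unactivated aldehyde as a poor partner. It expected the methoxy group to lower that barrier relative to the same ring without this group. The forecaster judged that the transition state would be neither very early nor very late. It reasoned that the advanced carbon-carbon bond would balance the lagging carbon-oxygen bond.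

We turn to the calculation, and we take the carbon-carbon contact to start with. The optimised structure has C2-C1 at 1.89 Å at the transition state, and the forecast of 2.02 Å for C2-C1 is 0.13 Å longer than the calculated value and counts as a hit. As for the carbon-oxygen contact, we read C7-O4 at 2.04 Å. The forecast of 2.35 Å for C7-O4 is 0.31 Å longer than the calculated value. For scale, the closed ring has C2-C1 at 1.58 Å at the product end of the path and C7-O4 at 1.45 Å.

How far has each bond come? By bond order is meant the Wiberg bond order in the IAO basis, by charge the IAO charge, at B3LYP-D3(BJ)/def2-SVP. The bond order of C2-C1 at the transition state, 0.54, is larger than that of C7-O4, 0.35. C2-C1 has made 60% of its change in bond order at the transition state, and C7-O4 has made 39% of its change in bond order. Around the ring of partner A we find a bond order of 1.60 for C3-C5, a bond order of 1.17 for C2-C3 and a bond order of 1.25 for C5-C7. The carbonyl group of partner B shows a bond order of 1.36 for C1-O4. On average the two forming bonds stand at 49% of their change in bond order, with a synchronicity of 0.79 at the transition state. The blind forecast that the transition state would be central holds: this is a central transition state. The path has a single stage.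

It is time for energies. Unless something else is named, an energy here is an electronic energy at PBE0-D3(BJ)/def2-SVP on geometries from B3LYP-D3(BJ)/def2-SVP in the gas phase and a barrier is counted from the separated molecules. Across the whole step the calculation has a reaction energy of -5.2 kcal/mol in electronic energy between the separate, relaxed molecules of the two sides at PBE0-D3(BJ)/def2-SVP//B3LYP-D3(BJ)/def2-SVP in the gas phase.

Which orbitals face each other across the forming ring? On the board we write the HOMO of partner A at -5.5 eV at B3LYP-D3(BJ)/def2-SVP and the LUMO of partner B at -0.8 eV at B3LYP-D3(BJ)/def2-SVP. The gap from the HOMO of partner B to the LUMO of partner A at B3LYP-D3(BJ)/def2-SVP, 7.6 eV, is larger than the gap from the HOMO of partner A to the LUMO of partner B at B3LYP-D3(BJ)/def2-SVP, 4.7 eV. We turn to the charge itself: partner A has given up 0.30 e of charge at the transition state, and partner B has taken up 0.30 e of charge at the transition state.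

What does the climb cost, and which partner pays? The 29.8 kcal/mol of electronic energy to distort partner A, the 18.8 kcal/mol of electronic energy to distort partner B and the electronic interaction energy of -26.6 kcal/mol between them add up to the barrier of 22.0 kcal/mol in electronic energy above the separated molecules at B3LYP-D3(BJ)/def2-SVP in the gas phase. The barrier we set out to find comes to a 19.0 kcal/mol barrier in electronic energy above the separated molecules at PBE0-D3(BJ)/def2-SVP//B3LYP-D3(BJ)/def2-SVP in the gas phase. The blind forecast of 18.0 kcal/mol for the barrier in electronic energy above the separated molecules at PBE0-D3(BJ)/def2-SVP//B3LYP-D3(BJ)/def2-SVP in the gas phase lies 1.0 kcal/mol under the calculated value and counts as a hit.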